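How high is the barrier of this step, `CCOc1ccc[n:8]c1.C[CH2:2][Br:3]>>CCOc1ccc[n+:8]([CH2:2]C)c1.[Br-:3]`, and which of its numbers do I quote?

Start with what is drawn. N8 is the ring nitrogen of a six-membered ring, and it carries no substituent on the left. The ethoxy group sits on a ring carbon, with a single ring carbon between it and N8. C2 is a methylene carbon that bears a methyl group and Br3. On the right, N8 carries the ethyl group and a formal positive charge, and bromide stands alone as an anion. So N8-C2 forms and C2-Br3 breaks.

The step drawn here, read from left to right, is a Menshutkin-type alkylation of an azine at nitrogen by an alkyl halide.

Before any calculation, what could be guessed from these structures? The forecaster reasoned that the ethoxy group stood meta to N8 and that its donation could not reach the nitrogen. It thought the nucleophile would be an ordinary pyridine, perhaps a touch weaker. The forecaster judged that the extra methyl on C2 would raise the barrier a little over the simplest alkylation. The forecaster expected bromide to be a good leaving group. It reasoned that pyridine alkylations by primary bromides would be moderately slow at room temperature, and it inferred its barrier from that. The forecaster expected the new nitrogen-carbon bond and the stabilization of separated ions to outweigh the lost carbon-bromine bond, and it expected an exothermic step.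

A height needs a convention: unless something else is named, an energy here is an electronic energy at ωB97M-V/def2-TZVP on geometries from B3LYP-D3(BJ)/ma-def2-SVP (with p functions on hydrogen) in a conductor-like polarizable continuum model of acetonitrile, and a barrier is counted from the separated molecules; the geometries were optimised in that medium too. The calculation finds a barrier of 18.0 kcal/mol in electronic energy above the separated molecules at ωB97M-V/def2-TZVP//B3LYP-D3(BJ)/ma-def2-SVP (with p functions on hydrogen) in a conductor-like polarizable continuum model of acetonitrile. On the height of the saddle point, the blind forecast of 22.0 kcal/mol for the barrier in electronic energy above the separated molecules at ωB97M-V/def2-TZVP//B3LYP-D3(BJ)/ma-def2-SVP (with p functions on hydrogen) in a conductor-like polarizable continuum model of acetonitrile came out 4.0 kcal/mol too high.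

That is one correct answer, and others stand beside it for the same saddle point. Let us go one kind of energy at a time. Zero-point energy is the energy of vibration that a molecule keeps even in its lowest state. With that term included, the step has a barrier of 18.3 kcal/mol in electronic energy with zero-point energy above the separated molecules at ωB97M-V/def2-TZVP//B3LYP-D3(BJ)/ma-def2-SVP (with p functions on hydrogen) in a conductor-like polarizable continuum model of acetonitrile. Enthalpy brings a barrier of 18.6 kcal/mol in enthalpy above the separated molecules at ωB97M-V/def2-TZVP//B3LYP-D3(BJ)/ma-def2-SVP (with p functions on hydrogen) in a conductor-like polarizable continuum model of acetonitrile. Free energy comes next, and the step has a barrier of 28.4 kcal/mol in free energy (harmonic, 1 atm) above the separated molecules at ωB97M-V/def2-TZVP//B3LYP-D3(BJ)/ma-def2-SVP (with p functions on hydrogen) in a conductor-like polarizable continuum model of acetonitrile. Treating the low modes after Grimme gives a barrier of 30.1 kcal/mol in free energy (low modes after Grimme, 1 atm) above the separated molecules at ωB97M-V/def2-TZVP//B3LYP-D3(BJ)/ma-def2-SVP (with p functions on hydrogen) in a conductor-like polarizable continuum model of acetonitrile.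

The standard state is the remaining choice. With harmonic modes the step has a barrier of 26.5 kcal/mol in free energy (harmonic, 1 M) above the separated molecules at ωB97M-V/def2-TZVP//B3LYP-D3(BJ)/ma-def2-SVP (with p functions on hydrogen) in a conductor-like polarizable continuum model of acetonitrile. With the low modes after Grimme it has a barrier of 28.2 kcal/mol in free energy (low modes after Grimme, 1 M) above the separated molecules at ωB97M-V/def2-TZVP//B3LYP-D3(BJ)/ma-def2-SVP (with p functions on hydrogen) in a conductor-like polarizable continuum model of acetonitrile.

Now hold the structures still and vary only the method. Keeping the structures of the saddle point and of the minima on both sides as B3LYP-D3(BJ)/ma-def2-SVP (with p functions on hydrogen) gave them, the barrier in electronic energy above the separated molecules in a conductor-like polarizable continuum model of acetonitrile is 12.3 kcal/mol at B3LYP-D3(BJ)/ma-def2-SVP (with p functions on hydrogen), 13.1 kcal/mol at B3LYP-D3(BJ)/def2-TZVP, 18.6 kcal/mol at M06-2X/def2-TZVP, 18.3 kcal/mol at ωB97X-D/def2-TZVP and 18.0 kcal/mol at ωB97M-V/def2-TZVP.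

Last, where does the step lead?

The path ends with a -20.3 kcal/mol reaction energy in electronic energy between the minima at the two ends of the path at ωB97M-V/def2-TZVP//B3LYP-D3(BJ)/ma-def2-SVP (with p functions on hydrogen) in a conductor-like polarizable continuum model of acetonitrile.

The same path shows a -24.0 kcal/mol reaction energy in electronic energy between the minima at the two ends of the path at B3LYP-D3(BJ)/ma-def2-SVP (with p functions on hydrogen) in a conductor-like polarizable continuum model of acetonitrile.

The two sides show a -18.2 kcal/mol reaction energy in electronic energy between the separate, relaxed molecules of the two sides at ωB97M-V/def2-TZVP//B3LYP-D3(BJ)/ma-def2-SVP (with p functions on hydrogen) in a conductor-like polarizable continuum model of acetonitrile.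

The blind forecast of -8.0 kcal/mol for the reaction energy in electronic energy between the separate, relaxed molecules of the two sides at ωB97M-V/def2-TZVP//B3LYP-D3(BJ)/ma-def2-SVP (with p functions on hydrogen) in a conductor-like polarizable continuum model of acetonitrile came out 10.2 kcal/mol too high.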